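Here is the step we are looking at today: `CC(=O)OC[N+:2](=[CH2:1])[CH-:8]/[CH:3]=[C:9](/C)[CH3:5]>>CC(=O)OC[N:2]([CH3:1])/[CH:8]=[CH:3]\[C:9](C)=[CH2:5]`. What sits on or next to the reacting atoms? C1 is a methylene end, joined by a double bond to N2. N2 also carries the acetoxymethyl group and C8. C8 holds one hydrogen and the formal negative charge, N2 holds the formal positive charge, and C8 is joined to C3. C3 is joined by a double bond to C9, and C9 carries two methyl groups. One of those methyl groups is C5, the carbon that holds H5.

The step drawn here, read from left to right, is a [1,6] shift of hydrogen from a methyl group, cis to the dipole on the far carbon of the vinyl group, to the methylene end of a vinyl azomethine ylide, giving an N-methyl-1-aminodiene.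

What has to change? You can read it off the two sides: H5-C1 forms and H5-C5 breaks. C5-C9 rises to a double bond, and so does C3-C8. C9-C3 drops to a single bond, and so does N2-C1. Both formal charges are gone on the right.

The saddle point and the minima on both sides were optimised at B3LYP-D3(BJ)/def2-SVP. The other levels are single points on those optimised structures. So two questions are open. How high is the saddle point at each level? And how far apart do those values lie?

Unless the sentence names something else, read every energy as electronic energy at B3LYP-D3(BJ)/def2-SVP in the gas phase and every barrier as measured from the reactant at its lowest located minimum.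

Let us begin at the level of the optimisation, where the calculation gives a 3.2 kcal/mol barrier at B3LYP-D3(BJ)/def2-SVP in the gas phase, in electronic energy, above the reactant at its lowest located minimum. Now take the single points, one after another. The first comes out as a 4.3 kcal/mol barrier at M06-2X/6-311+G(d,p)//B3LYP-D3(BJ)/def2-SVP in the gas phase, in electronic energy, above the reactant at its lowest located minimum. The second comes out as a 2.7 kcal/mol barrier at ωB97X-D/6-311+G(d,p)//B3LYP-D3(BJ)/def2-SVP in the gas phase, in electronic energy, above the reactant at its lowest located minimum. The third, with the basis set changed, is a 1.8 kcal/mol barrier at ωB97X-D/def2-SVP//B3LYP-D3(BJ)/def2-SVP in the gas phase, in electronic energy, above the reactant at its lowest located minimum.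

Now the other end of the step. Where does the product lie against the reactant? The optimisation level has a reaction energy of -26.1 kcal/mol at B3LYP-D3(BJ)/def2-SVP in the gas phase, in electronic energy, between the reactant and the product, each at its lowest located minimum. Next you have a reaction energy of -31.0 kcal/mol at M06-2X/6-311+G(d,p)//B3LYP-D3(BJ)/def2-SVP in the gas phase, in electronic energy, between the reactant and the product, each at its lowest located minimum. Then comes a reaction energy of -32.1 kcal/mol at ωB97X-D/6-311+G(d,p)//B3LYP-D3(BJ)/def2-SVP in the gas phase, in electronic energy, between the reactant and the product, each at its lowest located minimum. The last entry is a reaction energy of -31.4 kcal/mol at ωB97X-D/def2-SVP//B3LYP-D3(BJ)/def2-SVP in the gas phase, in electronic energy, between the reactant and the product, each at its lowest located minimum.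

Back to the barrier, then, and to the second question, taking the levels in the same order. Here is the first comparison: in electronic energy in the gas phase, the change from B3LYP-D3(BJ)/def2-SVP to M06-2X/6-311+G(d,p)//B3LYP-D3(BJ)/def2-SVP raises the barrier, counted from the reactant at its lowest located minimum, by 1.1 kcal/mol. For the second, in electronic energy in the gas phase, the change from B3LYP-D3(BJ)/def2-SVP to ωB97X-D/6-311+G(d,p)//B3LYP-D3(BJ)/def2-SVP moves the barrier, counted from the reactant at its lowest located minimum, by 0.5 kcal/mol: the two values count as about the same. And for the third, in electronic energy in the gas phase, the change from B3LYP-D3(BJ)/def2-SVP to ωB97X-D/def2-SVP//B3LYP-D3(BJ)/def2-SVP lowers the barrier, counted from the reactant at its lowest located minimum, by 1.4 kcal/mol.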